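Which bonds does the step `FC(F)(F)Oc1ccc([C:1]#[N+:4][S-:6])cc1.Cl[C:5]#[CH:9]>>FC(F)(F)Oc1ccc(-[c:1]2[n:4][s:6][cH:9][c:5]2Cl)cc1` make and break, and which molecules stand on its two sides?

The step drawn here, read from left to right, is a 1,3-dipolar cycloaddition of a nitrile sulfide to an alkyne.

C1-C5 and S6-C9 are the two bonds to be made, and none has to break outright. C1-N4 and C5-C9 are each drawn triple on the left side, and on the right side both stand as ring bonds. The left side holds two molecules. The nitrile sulfide is a benzene ring with a trifluoromethoxy group attached through its oxygen and, para to that oxygen, the linear chain of C1, N4 and S6. The ring carbon is bonded to C1; N4 carries a formal positive charge, and S6, at the end of the chain, carries a formal negative charge. The alkyne is chloroacetylene, in which C5 bears the chlorine and C9 bears the hydrogen. The right side holds one molecule, an isothiazole with no formal charges. Its new ring is five-membered, with one nitrogen, one sulfur and three carbons. Going round it, the atoms run C1, N4, S6, C9, C5. C1 carries the benzene ring with its trifluoromethoxy group, C5 carries the chlorine, and C9 carries the hydrogen, while N4 and S6 carry no substituent. As drawn, the carbon bearing the benzene ring is joined to the carbon bearing the chlorine, and the sulfur is joined to the carbon bearing the hydrogen.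

Reaction energies are differences between the separate, relaxed molecules of the two sides; the energies are electronic, in the gas phase; both levels are run on one set of geometries, from B3LYP-D3(BJ)/def2-SVP. From B3LYP/def2-SVP to B3LYP-D3(BJ)/def2-SVP this step's reaction energy goes from -76.4 kcal/mol to -84.4 kcal/mol: a shift of -8.0 kcal/mol. Over 396 counted steps of this class, the median shift is -8.8 kcal/mol and eight of ten fall between -10.6 kcal/mol and -7.0 kcal/mol; this step is among those counted and lies inside that span. For a further step of this class, take 8.8 kcal/mol off its reaction energy at B3LYP/def2-SVP to estimate the one at B3LYP-D3(BJ)/def2-SVP; the margin is 1.8 kcal/mol (how far the span above reaches from its median); what the margin covers is the shift's spread among the counted steps, not the error of either level. Worked on this step, -76.4 kcal/mol less 8.8 kcal/mol makes -85.2 kcal/mol; the calculation at B3LYP-D3(BJ)/def2-SVP has -84.4 kcal/mol; 0.8 kcal/mol apart, inside the margin.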